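`O=[S:7](c1ccoc1)c1ccoc1.C[C:4](=[O:6])[O:5][OH:3]`

Look at the sulfur atom to begin with, class. The first molecule has two five-membered rings, each with one oxygen atom in it. S7 is bonded to a carbon of each ring and carries a doubly drawn oxygen as well. Now the partner: C4 bears a methyl group, a doubly drawn O6 and a singly bonded O5. O5 is joined to O3, and O3 carries H3, so a chain of two oxygens ends in a hydrogen.

Here is the step as drawn: `O=[S:7](c1ccoc1)c1ccoc1.C[C:4](=[O:6])[O:5][OH:3]>>O=[S:7](c1ccoc1)(c1ccoc1)=[O:3].C[C:4]([OH:6])=[O:5]`. As drawn, from left to right, this step is an oxidation of a sulfoxide to a sulfone by a peracid.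

What must change? S7-O3 and H3-O6 are new bonds, while O3-O5 and O3-H3 break. On the acid side, C4-O6 drops to a single bond and O5-C4 rises to a double bond. So O3 ends up on the sulfur, and H3 ends up on the other oxygen of the acid.

How high is the pass between the two ends? And which energy do you quote when somebody asks for the barrier? Let us settle the convention: energies are given in electronic energy at ωB97M-V/def2-TZVP//B3LYP-D3(BJ)/def2-SVP in the gas phase, unless something else is named, and a barrier is counted from the separated molecules. On that footing, the calculation puts the saddle point at a barrier in electronic energy above the separated molecules at ωB97M-V/def2-TZVP//B3LYP-D3(BJ)/def2-SVP in the gas phase that comes to 17.1 kcal/mol.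

What does the zero-point energy do? You get a barrier in electronic energy with zero-point energy above the separated molecules at ωB97M-V/def2-TZVP//B3LYP-D3(BJ)/def2-SVP in the gas phase that comes to 17.1 kcal/mol. And the enthalpy? Here you meet a barrier in enthalpy above the separated molecules at ωB97M-V/def2-TZVP//B3LYP-D3(BJ)/def2-SVP in the gas phase that comes to 17.0 kcal/mol.

The free energy of activation is the difference in Gibbs free energy between the saddle point and the starting molecules, at a stated temperature and standard state. For this saddle point, you read a barrier in free energy (harmonic, 1 atm) above the separated molecules at ωB97M-V/def2-TZVP//B3LYP-D3(BJ)/def2-SVP in the gas phase that comes to 29.1 kcal/mol. Now take up the low modes: the same saddle point stands at a barrier in free energy (low modes after Grimme, 1 atm) above the separated molecules at ωB97M-V/def2-TZVP//B3LYP-D3(BJ)/def2-SVP in the gas phase that comes to 30.3 kcal/mol. What about the standard state? The harmonic treatment arrives at a barrier in free energy (harmonic, 1 M) above the separated molecules at ωB97M-V/def2-TZVP//B3LYP-D3(BJ)/def2-SVP in the gas phase that comes to 27.2 kcal/mol. The Grimme treatment arrives at a barrier in free energy (low modes after Grimme, 1 M) above the separated molecules at ωB97M-V/def2-TZVP//B3LYP-D3(BJ)/def2-SVP in the gas phase that comes to 28.4 kcal/mol.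

Keep the geometries and change the method: what then? The barrier in electronic energy above the separated molecules in the gas phase, always with the saddle point and the minima on both sides as optimised at B3LYP-D3(BJ)/def2-SVP, comes to 3.5 kcal/mol at B3LYP-D3(BJ)/def2-SVP, 6.0 kcal/mol at B3LYP-D3(BJ)/def2-TZVP, 20.2 kcal/mol at M06-2X/def2-TZVP, 17.1 kcal/mol at ωB97X-D/def2-TZVP and 17.1 kcal/mol at ωB97M-V/def2-TZVP. Take these one at a time. Going from B3LYP-D3(BJ)/def2-SVP to B3LYP-D3(BJ)/def2-TZVP//B3LYP-D3(BJ)/def2-SVP, in electronic energy in the gas phase, raises the barrier, counted from the separated molecules, by 2.5 kcal/mol. Next, going from B3LYP-D3(BJ)/def2-SVP to M06-2X/def2-TZVP//B3LYP-D3(BJ)/def2-SVP, in electronic energy in the gas phase, raises the barrier, counted from the separated molecules, by 16.7 kcal/mol. And going from B3LYP-D3(BJ)/def2-SVP to ωB97X-D/def2-TZVP//B3LYP-D3(BJ)/def2-SVP, in electronic energy in the gas phase, raises the barrier, counted from the separated molecules, by 13.6 kcal/mol.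

What remains is a continuum around the molecules, with two solvents and two models. Going from the gas phase to a conductor-like polarizable continuum model of toluene at B3LYP-D3(BJ)/def2-SVP, in electronic energy, raises the barrier, counted from the separated molecules, by 2.0 kcal/mol. Then, going from the gas phase to the SMD (solvation model based on density) continuum model of toluene at B3LYP-D3(BJ)/def2-SVP, in electronic energy, raises the barrier, counted from the separated molecules, by 2.8 kcal/mol. For the other solvent, going from the gas phase to a conductor-like polarizable continuum model of acetonitrile at B3LYP-D3(BJ)/def2-SVP, in electronic energy, raises the barrier, counted from the separated molecules, by 3.7 kcal/mol. Finally, going from the gas phase to the SMD (solvation model based on density) continuum model of acetonitrile at B3LYP-D3(BJ)/def2-SVP, in electronic energy, raises the barrier, counted from the separated molecules, by 4.7 kcal/mol.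

Where does the step lead? The path ends with a reaction energy in electronic energy between the minima at the two ends of the path at ωB97M-V/def2-TZVP//B3LYP-D3(BJ)/def2-SVP in the gas phase that comes to -77.7 kcal/mol. It also shows a reaction energy in electronic energy between the minima at the two ends of the path at B3LYP-D3(BJ)/def2-SVP in the gas phase that comes to -63.2 kcal/mol.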